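Look at the drawing with me: `C[C:2]#[N+:3][N-:5]/[CH:1]=[N:6]/C1CCC1>>C[c:2]1[n:3][n:5][cH:1][n:6]1C1CCC1`. Start with the groups. C2 carries a methyl group, and its neighbour N3 bears the formal positive charge. N5, next along the chain, bears the formal negative charge. C1 carries one hydrogen, and N6 carries a cyclobutyl ring. Which atoms have to meet? C2 and N6, the two ends of that chain, and you can read this straight from the product, where C2-N6 is a new bond. What else changes in the drawing? C2-N3 drops from a triple to a double bond, N5-C1 gains double-bond character, and C1-N6 drops to a single bond. Now count the ring in the product: it is five-membered, with three nitrogens and two carbons, and the formal charges are gone.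

As drawn, from left to right, this step is a ring closure of an N-imidoyl nitrile imine to a 4H-1,2,4-triazole.

So here are our questions. How high is the barrier to this closure? When you hear "the barrier", what exactly is being quoted, given that one saddle point can carry several numbers? And how far does the number move when you keep the structures and change the level?

Let us fix our terms before any energy appears: what follows is electronic energy at ωB97M-V/def2-TZVP on geometries from B3LYP-D3(BJ)/def2-SVP in the gas phase, with each barrier counted from the reactant at its lowest located minimum, wherever nothing else is named. The calculation gives the step a 4.7 kcal/mol barrier at ωB97M-V/def2-TZVP//B3LYP-D3(BJ)/def2-SVP in the gas phase, in electronic energy, above the reactant at its lowest located minimum.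

Now keep the geometries and change only the way the energy is obtained. What happens to the number? In the calculation, one set of structures, the saddle point and the minima on both sides as optimised at B3LYP-D3(BJ)/def2-SVP, gives a barrier in electronic energy above the reactant at its lowest located minimum in the gas phase of 6.2 kcal/mol at B3LYP-D3(BJ)/def2-SVP, 6.4 kcal/mol at B3LYP/6-31G(d), 6.5 kcal/mol at M06-2X/6-31G(d), 7.2 kcal/mol at M06-2X/def2-TZVP and 4.7 kcal/mol at ωB97M-V/def2-TZVP.

You now have five values for one saddle point. Set them against the level that made the geometries. What does the first comparison say? With B3LYP-D3(BJ)/def2-SVP as the reference, B3LYP/6-31G(d)//B3LYP-D3(BJ)/def2-SVP moves the barrier, counted from the reactant at its lowest located minimum, by no more than 0.2 kcal/mol, in electronic energy in the gas phase: the two values count as about the same. And the next one? With B3LYP-D3(BJ)/def2-SVP as the reference, M06-2X/6-31G(d)//B3LYP-D3(BJ)/def2-SVP moves the barrier, counted from the reactant at its lowest located minimum, by no more than 0.3 kcal/mol, in electronic energy in the gas phase: the two values count as about the same. And the third? With B3LYP-D3(BJ)/def2-SVP as the reference, M06-2X/def2-TZVP//B3LYP-D3(BJ)/def2-SVP moves the barrier, counted from the reactant at its lowest located minimum, by no more than 1.0 kcal/mol, in electronic energy in the gas phase: the two values count as about the same.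

Where does the step lead, once the ring has closed? You have two reaction energies to look at. The step has a reaction energy of -52.2 kcal/mol at B3LYP-D3(BJ)/def2-SVP in the gas phase, in electronic energy, between the minima at the two ends of the path. The path shows a reaction energy of -59.5 kcal/mol at ωB97M-V/def2-TZVP//B3LYP-D3(BJ)/def2-SVP in the gas phase, in electronic energy, between the minima at the two ends of the path.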